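`CC(C)C/[CH:8]=[CH:7]/[CH2:1][SiH:5](C)C>>CC(C)C[C@H:8]([CH:7]=[CH2:1])[SiH:5](C)C`

`C[SiH:5](C)[CH2:1]/[CH:7]=[CH:8]/c1ccc(F)cc1>>C[SiH:5](C)[C@@H:8](c1ccc(F)cc1)[CH:7]=[CH2:1]`

The pair shown is made of two reactions of a single class: from left to right as drawn, a 1,3-silyl shift of an allylsilane each time.

The single change between the two structures is the group on C8: an isobutyl group in the isobutyl member, a 4-fluorophenyl group in the 4-fluorophenyl member. On the left-hand side of each reaction stands an open-chain allylsilane: Si5, bearing two methyl groups and a hydrogen, is bonded to the methylene carbon C1, C1 is bonded to C7, and C7 is joined to C8 by a double bond. On the right-hand side stands an isomer in which Si5 is bonded to C8, and C7 and C1 make up a terminal vinyl group on C8. The right-hand side has the new Si5-C8 bond, and the Si5-C1 bond is lost. C7-C8 drops to a single bond, and C1-C7 rises to a double bond. The changed group sits directly on C8 on both sides, on an atom whose bonds change: on the left-hand side C8 is an alkene carbon, and on the right-hand side it carries Si5, C7, the changed group and one hydrogen. The isobutyl group is attached to C8 through its methylene carbon. The 4-fluorophenyl group is attached through a carbon of its six-membered ring, and the fluorine stands on the ring carbon opposite that attachment point.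

Two reaction energies within 1.0 kcal/mol of each other are too close to call; otherwise the more negative one is named as the lower; the four numbers rest on the structures optimised at B3LYP-D3(BJ)/def2-SVP, on which the harmonic frequencies are computed at the same level; what is compared throughout is the reaction energy at B3LYP-D3(BJ)/def2-SVP in the gas phase; right-hand side less left-hand side, taken between the reactant and the product, each at its lowest located minimum: that is either member's reaction energy; in the free energies the temperature is 298.15 K and each molecule is an ideal gas at 1 atm. The isobutyl member's reaction energy in electronic energy amounts to 3.2 kcal/mol, the 4-fluorophenyl member's to 5.6 kcal/mol: the isobutyl member is lower in reaction energy by 2.4 kcal/mol. In free energy the reaction energy of the isobutyl member is 4.1 kcal/mol and that of the 4-fluorophenyl member 5.9 kcal/mol: the isobutyl member is lower in reaction energy by 1.8 kcal/mol. On paper, the 4-fluorophenyl member's reaction forwards and the isobutyl member's backwards add up to an exchange, whose energy is the 4-fluorophenyl member's reaction energy less the isobutyl member's. The isobutyl member's reaction energy shifts by +0.9 kcal/mol between electronic energy and free energy; the 4-fluorophenyl member's shifts by +0.3 kcal/mol; with its sign, the difference is +2.4 kcal/mol before and +1.8 kcal/mol after the change, 0.6 kcal/mol apart. From 183 reactions of this class 241 pairs were formed and counted: 0.4 kcal/mol is the median size of a difference's change, 0.4 kcal/mol that of a reaction energy's shift; in eight pairs out of ten the change is 0.9 kcal/mol or less; ranking is possible in electronic energy for 133 pairs: in free energy the ranking comes out the same in 111, opposite in none, too close to call in 22; this pair was itself counted. On a further pair from this class, take the difference in free energy to be its value in electronic energy: within 0.9 kcal/mol of that value eight times out of ten; in 111 of the 133 ranked pairs the lower member stays the same; for a single reaction energy the median shift, 0.4 kcal/mol, is not above the 0.4 kcal/mol by which a difference changes; the counts compare one setting with the other and give no verdict on the harmonic treatment. This pair's own difference changes by 0.6 kcal/mol between the two settings, within the rule's 0.9 kcal/mol; in electronic energy as in free energy, the lower reaction energy belongs to the isobutyl member.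

How often such an estimate holds was counted on some computed cases of the class; for further cases it may hold less often.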